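Notes to self on a carboxyl shift, starting from the drawing. The reactant `C[CH:1]([C-:6]=[NH2+:5])[C:7](=O)O` has C1 as a saturated carbon that carries a methyl group, one hydrogen, the carboxylic acid carbon C7 and the carbon C6. C6 is drawn with a negative formal charge and a double bond to N5, and N5 holds two hydrogens and the positive formal charge. C6 has only two neighbours, C1 and N5. The product `C/[CH:1]=[C:6](/[C:7](=O)O)[NH2:5]` keeps the same atoms, but now the acid group sits on C6, and N5 is a plain amino group on that same carbon.

What has to happen, read off the two drawings: C7-C6 forms and C7-C1 breaks, so the whole acid group moves from C1 to the neighbouring carbon. C6-C1 rises to a double bond, and C6-N5 drops to a single bond. The formal charges on C6 and N5 are gone in the product. At the saddle point C1, C6 and C7 make up a three-membered ring of reacting atoms, while N5 stands outside that ring, attached through C6-N5.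

Geometries: the saddle point and the minima on both sides were optimised at B3LYP-D3(BJ)/def2-SVP in the gas phase. Every other level named below is a single point on those structures.

Questions to keep open while reading on. How high is the barrier for moving the acid group across? How far apart do the numbers for this one saddle point lie when the energy is taken at each of the other levels? What does the reaction energy come to at each of them?

Convention for everything below: unless something else is named, an energy here is an electronic energy at B3LYP-D3(BJ)/def2-SVP in the gas phase, and a barrier is counted from the minimum at the reactant end of the path.

Barriers, level by level: with the saddle point and the minima on both sides kept as optimised at B3LYP-D3(BJ)/def2-SVP, the barrier in electronic energy above the minimum at the reactant end of the path in the gas phase comes to 21.2 kcal/mol at B3LYP-D3(BJ)/def2-SVP, 20.9 kcal/mol at B3LYP/def2-SVP, 22.7 kcal/mol at M06-2X/def2-TZVP and 24.6 kcal/mol at ωB97M-V/def2-TZVP.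

Reaction energies next, in the same order. The geometry's own level has a reaction energy in electronic energy between the minima at the two ends of the path at B3LYP-D3(BJ)/def2-SVP in the gas phase that comes to -41.0 kcal/mol. Leaving out the dispersion term, the result is a reaction energy in electronic energy between the minima at the two ends of the path at B3LYP/def2-SVP//B3LYP-D3(BJ)/def2-SVP in the gas phase that comes to -41.3 kcal/mol. The next single point yields a reaction energy in electronic energy between the minima at the two ends of the path at M06-2X/def2-TZVP//B3LYP-D3(BJ)/def2-SVP in the gas phase that comes to -39.2 kcal/mol. The fourth entry is a reaction energy in electronic energy between the minima at the two ends of the path at ωB97M-V/def2-TZVP//B3LYP-D3(BJ)/def2-SVP in the gas phase that comes to -36.9 kcal/mol.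

Now the shifts of the barrier against the geometry's own level, same order again. In electronic energy in the gas phase, the change from B3LYP-D3(BJ)/def2-SVP to B3LYP/def2-SVP//B3LYP-D3(BJ)/def2-SVP moves the barrier, counted from the minimum at the reactant end of the path, by 0.3 kcal/mol, which counts as about the same. In electronic energy in the gas phase, the change from B3LYP-D3(BJ)/def2-SVP to M06-2X/def2-TZVP//B3LYP-D3(BJ)/def2-SVP raises the barrier, counted from the minimum at the reactant end of the path, by 1.5 kcal/mol. In electronic energy in the gas phase, the change from B3LYP-D3(BJ)/def2-SVP to ωB97M-V/def2-TZVP//B3LYP-D3(BJ)/def2-SVP raises the barrier, counted from the minimum at the reactant end of the path, by 3.4 kcal/mol.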